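Notes to self on a formyl shift coupled to a proton transfer. What the forecaster could see: the two drawn structures, the list of bonds that change, the level and the medium. What it could not see: any number from the calculation.

The step is `C[C:2](C(O)[CH:7]([OH:5])[CH:8]=O)=[O:3]>>C[C:2](C(O)[CH:7]=[O:5])([OH:3])[CH:8]=O`. Read off the drawing: C8 is the carbon of the aldehyde group and sits on C7, which also carries the hydroxyl group O5-H5. C2 is the ketone carbon with its oxygen O3, and one hydroxyl-bearing carbon stands between C2 and C7. In the product C8 is attached to C2. So C2-C8 forms and C8-C7 breaks. The proton H5 changes oxygen as well: O3-H5 forms and O5-H5 breaks. C7-O5 rises to a double bond, and C2-O3 drops to a single bond. The reacting atoms C2, O3, H5, O5, C7 and C8 make up a ring of six atoms at the transition state.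

Now the forecast, retold briefly. The forecaster reasoned that the migrating carbon would have to bridge two carbons kept apart by the central carbon, in a tight array of four carbons. It thought the proton relay between the two oxygens would be the comfortable part, and it expected the carbon migration to be the costly part. The forecaster judged the formyl fragment to be a poor migrating group. It argued that the gas phase would offer no help for partial charge building on C8 and O5. The forecaster concluded that the barrier should be that of an uncatalysed rearrangement through a tight cyclic array. On the geometry, it expected both carbon-carbon bonds to be stretched, with C8-C7 the longer of the two, since the proton transfer was thought to run in front and to weaken the C7 side. The forecaster assumed that bond making and bond breaking would go along nearly synchronously, so the transition state should sit centrally on the path.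

On to the calculation, geometry before energy. For the bond that closes, the optimised saddle point has a C2-C8 distance of 2.22 Å at the transition state, against a C2-C8 distance of 1.53 Å at the product end of the path. The blind forecast of 2.05 Å for C2-C8 at the transition state came out 0.17 Å too short. The bond that opens starts from a C8-C7 distance of 1.52 Å at the reactant end of the path, and the saddle point shows a C8-C7 distance of 2.03 Å at the transition state. On this second length, the forecast of 2.12 Å for C8-C7 came out 0.09 Å too long, which counts as a hit. But the guess that C8-C7 would be longer than C2-C8 at the transition state did not hold. The proton, for completeness, sits with an O3-H5 distance of 1.07 Å and an O5-H5 distance of 1.44 Å.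

How far has each bond come? A convention to fix beforehand: bond orders are Wiberg bond orders in the IAO basis and charges are IAO charges, at B3LYP-D3(BJ)/def2-SVP. For the carbon pair, C2-C8 stands at 29% of its change in bond order at the transition state, and C8-C7 stands at 58% of its change in bond order. This pair is less synchronous than the forecaster assumed, with bond breaking ahead of bond making. For the proton pair, O3-H5 stands at 71% of its change in bond order, and O5-H5 stands at 72% of its change in bond order. As a summary figure, the four forming and breaking bonds have made 57% of their change in bond order on average. Where that puts the saddle point on the path: the blind forecast that the transition state would be central holds: this is a central transition state.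

Finally the energy. Convention for my own later reading: barriers are counted from the minimum at the reactant end of the path; unless something else is named they are given in electronic energy, in the gas phase, at ωB97M-V/def2-TZVP//B3LYP-D3(BJ)/def2-SVP. The two ends of the path are separated by a 4.6 kcal/mol reaction energy in electronic energy between the minima at the two ends of the path at ωB97M-V/def2-TZVP//B3LYP-D3(BJ)/def2-SVP in the gas phase. Checking the other functionals, I find a barrier in electronic energy above the minimum at the reactant end of the path at B3LYP-D3(BJ)/def2-SVP in the gas phase that comes to 56.2 kcal/mol. Next to it stands a barrier in electronic energy above the minimum at the reactant end of the path at M06-2X/def2-TZVP//B3LYP-D3(BJ)/def2-SVP in the gas phase that comes to 60.9 kcal/mol. The value to keep is a barrier in electronic energy above the minimum at the reactant end of the path at ωB97M-V/def2-TZVP//B3LYP-D3(BJ)/def2-SVP in the gas phase that comes to 61.3 kcal/mol. The blind forecast of 47.0 kcal/mol for the barrier in electronic energy above the minimum at the reactant end of the path at ωB97M-V/def2-TZVP//B3LYP-D3(BJ)/def2-SVP in the gas phase came out 14.3 kcal/mol too low.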